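`C[S@@:4](=[O:3])[CH2:7][CH2:8]c1ccccc1F`

The bonds to follow are H8-O3, H8-C8, C7-S4 and C8-C7, all four in one reaction: `C[S@@:4](=[O:3])[CH2:7][CH2:8]c1ccccc1F>>C[S:4][OH:3].Fc1ccccc1[CH:8]=[CH2:7]`. The step drawn here, read from left to right, is a sulfoxide syn elimination.

The reactant, `C[S@@:4](=[O:3])[CH2:7][CH2:8]c1ccccc1F`, is a sulfoxide. Its sulfur atom S4 carries three neighbours as drawn: a methyl group, the oxygen O3 and the methylene carbon C7. The sulfur-oxygen link is drawn as a double bond, and S4 is drawn with a defined configuration. C7 is joined to a second methylene carbon, C8, and C8 bears the aromatic ring. C8 is therefore a benzylic carbon, and C7 stands next to it on the side of the sulfur. The ring is an ortho-fluorophenyl group: the fluorine sits on the ring carbon adjacent to the one bonded to C8. H8 is one of the two hydrogens on C8. Read along the reacting atoms, the reactant is a chain of O3, S4, C7, C8 and H8, with O3 at one end and H8 at the other.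

Five changes belong to this step. H8-C8 breaks. H8-O3 forms. C7-S4 breaks. C8-C7 rises to a double bond. S4-O3 drops to a single bond. One bond forms, two break, one gains order and one loses order, and H8 passes from carbon to oxygen within the one molecule. That molecule comes apart into two.

One product is `C[S:4][OH:3]`, methanesulfenic acid. There S4 has two neighbours, the methyl carbon and O3, and O3 bears the former H8. The sulfur-oxygen link is drawn as a single bond in this product, and S4 is drawn with no configuration. The other product is `[CH2:7]=[CH:8]c1ccccc1F`, ortho-fluorostyrene. In it C7 is the terminal methylene carbon of the vinyl group, and C8 is the vinyl carbon that bears the aromatic ring and one hydrogen.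

The remaining groups pass through the step as they stand. The methyl group stays on S4, C7 keeps both its hydrogens, and C8 keeps its other hydrogen and its bond to the ring. The fluorine stays on its ring carbon, next to the carbon that bears C8.

A bond's progress is the share made of its change in Wiberg bond order from end to end of the path; the energies, electronic, in the gas phase, at B3LYP-D3(BJ)/def2-SVP, count from the minimum at the reactant end of the path. 22.2 kcal/mol is the barrier, +1.1 kcal/mol the reaction energy. The saddle point has H8-O3 at 1.27 Å (bond order 0.43), H8-C8 at 1.36 Å (bond order 0.44) and C7-S4 at 2.32 Å (bond order 0.48). At the saddle point the three forming and breaking bonds have come 49% of their way on the mean; its class, 34 steps computed alike, has a median of 50%, with eight of ten from 49% to 52%: this step lies at the lower edge of that span, within a point of its end. Cut in two at their median reaction energy, +1.1 kcal/mol, these steps stand so: the half with the lower reaction energies has its saddle points at a median of 50%, the other half at 51%: within a point of each other: in this class the two halves do not part; this step is of the half with the lower reaction energies. Its class beside two others computed alike, in the order of their median reaction energies; each gives that median and the median of how far the bonds have come at the saddle points: a 1,3-dipolar cycloaddition of a nitrile ylide to an alkene, 168 steps: -61.8 kcal/mol, 23%; a [3,3]-sigmatropic rearrangement of an allylic imidate to an amide (the Overman type), 90 steps: -19.1 kcal/mol, 45%; this step's class, 34 steps: +1.1 kcal/mol, 50%. Eight of ten or more of the steps of this step's class keep within 2 points of its median; allow for as much on a next step of the class. The def2-SVP basis is too small for the bonds of oxidised sulfur. On the same geometries the more reliable ωB97M-V/def2-TZVP gives this step a barrier of 32.8 kcal/mol and a reaction energy of +10.9 kcal/mol. At ωB97M-V/def2-TZVP the median reaction energy for this step's class would be about +10 kcal/mol in place of +1.1 kcal/mol. At ωB97M-V/def2-TZVP the median reaction energy for the 1,3-dipolar cycloaddition of a nitrile ylide to an alkene would be about -70 kcal/mol in place of -61.8 kcal/mol.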